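Start with the groups that flank each axis. In `C(=O)(Nc1ccc(cc1)-c1c2c(noc2ccc1)N)[C:1]([C:4](=[O:5])[NH:3][c:2]1ccc(F)cc1)(C)C`, case A, the carbonyl carbon C4 is bonded to C1, a carbon that carries methyl groups and another amide, and N3 holds H3 and a fluorophenyl ring through C2. In `c1c(C2OC[C@@H:8]([C:7](=[O:11])[NH:10][c:15]3[cH:14]cccc3[OH:12])[N:9]=2)ccc(c1)OC`, case B, the carbonyl carbon C7 is bonded to C8, a ring carbon of an oxazoline that also bears N9, and N10 holds H10 and a phenol ring through C15, with the hydroxyl oxygen O12 on the ring carbon next to C15.

What do the pair share? Each shows a turn about the carbon-nitrogen bond in an N-aryl amide. The neighbours differ: case A has methyl groups beside the carbonyl, while case B places N9 and O12 around H10. The origin of both energies and geometries is OrbMol v2 (a neural network potential).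

What happens in case A? C2 and H3 of case A trade places: C2 is on the side of O5 at the start, H3 at the end. What else moves with it? C1-C4 of case A turns as well on the way, and a turn about N3-C2 of case A comes with the motion. And the axis? C4-N3 of case A reads 1.44 Å at the saddle point, against 1.37 Å at the start and 1.37 Å at the end. Barriers start from the starting form, as gas-phase electronic energy. You now read a barrier of 13.7 kcal/mol for case A. One starting conformer of each molecule was followed. The second minimum of case A sits 2.8 kcal/mol above the first. OrbMol v2 was built to copy ωB97M-V in def2-TZVPD.

And case B? The side of O11 of case B is held by C15 at the start and by H10 at the end. How do the torsions run? The torsion O11-C7-N10-H10 of case B goes from about 175° at the start to 68° at the saddle and to about 0° at the end, and the dihedral angle O11-C7-N10-C15 of case B is about 0° at the start, -60° at the saddle and about 160° at the end. What does the top of the path look like? At the transition state both groups on N10 of case B lean toward O11, one on each face of the carbonyl plane. C8-C7 of case B turns as well on the way, and the group joined through N10-C15 of case B turns as well. At the saddle point the departure from flat about N10-C15 of case B comes to about 35°; it is about 5° at the start and about 50° at the end. What about the bonds? C7-N10 of case B is 1.35 Å at the start, 1.44 Å in the transition state and 1.37 Å at the end, and C7-C8 of case B moves from 1.53 Å through 1.52 Å at the transition state to 1.52 Å. And the nitrogen? The sum of the three bond angles at N10 of case B goes from 360° at the start to about 340° in the transition state and to 357° at the end. What becomes of the contacts around H10? The distance H10···N9 of case B goes from 2.1 Å at the start to 3.8 Å in the transition state and to 3.9 Å at the end, and the contact H10···O12 of case B moves from 2.2 Å through 2.2 Å in the transition structure to 3.3 Å. You reach a saddle point 19.8 kcal/mol above the start for case B, and the end of case B lies 5.7 kcal/mol above the start. You can also read a return barrier of case B of 14.1 kcal/mol. Each molecule has a single located saddle point here, and others may exist.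

Now set the pair side by side. Case A passes over a barrier 6.1 kcal/mol lower than that of case B. Look back at the drawings, at the methyl groups beside C4 and at N9 and O12 around H10. These are different molecules, so a gap in barrier need not come from the axis alone.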